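`O=[C:4]=[C:6](F)F.C[Si](C)(C)[C:9]#[CH:7]>>C[Si](C)(C)[C:9]1=[CH:7][C:4](=O)[C:6]1(F)F`

`O=[C:4]=[C:6](F)F.CO[C:9]#[CH:7]>>CO[C:9]1=[CH:7][C:4](=O)[C:6]1(F)F`

As drawn, from left to right, either reaction is a [2+2] cycloaddition of a ketene with an alkyne to a cyclobutenone.

Both reactions start from the same ketene, difluoroketene: C4 carries the oxygen atom and is doubly bonded to C6, and C6 carries two fluorine atoms. The other molecule in each reaction is a terminal alkyne with the triple bond C7-C9, where C7 carries a hydrogen atom and C9 carries the group that varies. In the trimethylsilyl member and the methoxy member alike, two bonds form: C6-C9, which joins the fluorinated ketene carbon to the substituted alkyne carbon, and C4-C7, which joins the carbonyl carbon to the terminal alkyne carbon. No atom leaves either molecule. C6-C4 drops to a single bond, and C7-C9, triple in the alkyne, is a double bond in the product. The one change is the group on C9: a trimethylsilyl group, bound through its silicon atom, in the trimethylsilyl member, and a methoxy group, bound through its oxygen atom, in the methoxy member. That group stands directly on a reacting atom, one that takes on a new bond. Each product is a cyclobutenone, a four-membered carbon ring with a ketone group. In the ring, C4 is the carbonyl carbon, C6 bears both fluorine atoms, C7 bears the hydrogen atom and C9 keeps its group.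

Both levels are asked on one set of geometries, optimised at B3LYP-D3(BJ)/def2-SVP; every barrier below is an electronic energy in the gas phase; either member's barrier starts from the separated molecules; which barrier is the lower is said only for gaps over 1.0 kcal/mol. At M06-2X/def2-TZVP the calculation gives 4.3 kcal/mol for the trimethylsilyl member and 2.8 kcal/mol for the methoxy member; between the two lies a gap of 1.5 kcal/mol, the methoxy member being the lower. The trimethylsilyl member comes to a barrier of 4.7 kcal/mol at ωB97M-V/def2-TZVP, the methoxy member to one of 2.9 kcal/mol: the methoxy member has the lower one, by 1.8 kcal/mol. Set against M06-2X/def2-TZVP, ωB97M-V/def2-TZVP moves the trimethylsilyl member's barrier by +0.4 kcal/mol and the methoxy member's by +0.1 kcal/mol; with its sign, as the methoxy member's barrier less the trimethylsilyl member's, the gap reads -1.5 kcal/mol and then -1.8 kcal/mol: a move of 0.3 kcal/mol. Across 68 counted pairs of 57 reactions in this class, a single barrier moves by a median of 0.6 kcal/mol, the gap of a pair by a median of 0.5 kcal/mol, signs left aside; eight of ten gaps keep within 1.2 kcal/mol; where the gap is called at M06-2X/def2-TZVP, in 56 pairs, the order holds at ωB97M-V/def2-TZVP in 56, turns in none and is too close to call in none; the count holds this pair too. As for a further pair of this class, the gap at ωB97M-V/def2-TZVP is estimated as the gap at M06-2X/def2-TZVP, plus or minus 1.2 kcal/mol in eight cases of ten; against a gap's 0.5 kcal/mol, a barrier's own median move is 0.6 kcal/mol: more, but not twice as much; how true either level is lies outside these numbers. For this pair the gap's move is 0.3 kcal/mol: within the 1.2 kcal/mol of eight in ten; and the order stands: the lower barrier is the methoxy member's at M06-2X/def2-TZVP and at ωB97M-V/def2-TZVP.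

How often such an estimate holds was counted on some computed cases of the class; for further cases it may hold less often.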